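Student: How high is the barrier when these two molecules swap bonds around a small ring, and how far off is a guess made from the drawings alone?

Tutor: Start where the forecaster started. On seeing the structures, the forecaster pictured a four-centre exchange in which the carbon-nitrogen double bond of one molecule is inserted across an oxygen-carbon single bond of the other. Let me fix the names before going on: partner A is `C[O:2][C:5]#N`, which bears O2 and C5, and partner B is `[NH:8]=[C:9](O)O`, which bears N8 and C9. As drawn, the whole step is `C[O:2][C:5]#N.O[C:9](O)=[NH:8]>>C[O:2][C:9](O)(O)[NH:8][C:5]#N`. The bond C5-N8 forms, the bond O2-C9 forms, and the bond O2-C5 breaks. The reacting atoms O2, C5, N8 and C9 make up a ring of four atoms at the transition state.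

Now the reasoning toward the guesses. The forecaster reasoned that the lone pair on the imine nitrogen would attack the cyano carbon. It reasoned that the new carbon-nitrogen bond should therefore be fairly short at the saddle point. The forecaster thought the old oxygen-carbon bond would be stretched beyond a single bond's length, yet it expected that bond not to be gone. The forecaster judged that making and breaking would each stand about midway, so it expected a central transition state. For the energy, the forecaster argued that a small ring and the cleavage of a strong oxygen-carbon bond should be costly in the gas phase. It thought that the polar help between the partners would take something off that cost.

That is all one can do without a computer, and now we can go through the same items again with the optimised saddle point. Begin with the geometry. For the new bond to nitrogen, the optimised structure has C5-N8 at 1.46 Å at the transition state. On this length, the forecast of 1.75 Å for C5-N8 came out 0.29 Å too long. The bond that has to go is next: the saddle point shows O2-C5 at 1.72 Å, against O2-C5 at 1.27 Å at the reactant end of the path. The blind forecast of 1.85 Å for O2-C5 at the transition state came out 0.13 Å too long, which counts as a hit. The third side of the ring is the contact between the methoxy oxygen and the imine carbon, where O2-C9 at the transition state, 2.09 Å, is longer than O2-C5, 1.72 Å.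

How far has each bond come? One convention is needed here: by bond order is meant the Wiberg bond order in the IAO basis, by charge the IAO charge, at B3LYP-D3(BJ)/def2-SVP. With that settled, C5-N8 has made 74% of its change in bond order at the transition state, and O2-C5 has made 60% of its change in bond order. For the second forming bond, O2-C9 has made 24% of its change in bond order. In the sequence of events, along the path C5-N8 changes before O2-C9, and along the path O2-C9 lags behind O2-C5. The electrons move between the molecules as well: partner B has given up 0.57 e of charge at the transition state. Now the average, which speaks to the place of the saddle point on the path: on average the three forming and breaking bonds stand at 53% of their change in bond order at the transition state. Concerning that place, the blind forecast that the transition state would be central holds: this is a central transition state.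

You asked about the height, and I have kept it for the end. A word on conventions: what follows is electronic energy at ωB97M-V/def2-TZVP on geometries from B3LYP-D3(BJ)/def2-SVP in the gas phase wherever nothing else is named, with each barrier counted from the complex of the two partners. The overall change from one end to the other is a -5.8 kcal/mol reaction energy in electronic energy between the minima at the two ends of the path at ωB97M-V/def2-TZVP//B3LYP-D3(BJ)/def2-SVP in the gas phase. The climb to the four-membered ring comes out as a barrier of 55.8 kcal/mol in electronic energy above the complex of the two partners at ωB97M-V/def2-TZVP//B3LYP-D3(BJ)/def2-SVP in the gas phase. As to your question, the blind forecast of 38.0 kcal/mol for the barrier in electronic energy above the complex of the two partners at ωB97M-V/def2-TZVP//B3LYP-D3(BJ)/def2-SVP in the gas phase came out 17.8 kcal/mol too low.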